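Across `CC(=O)[N-:9][N+:5](C)=[CH2:7].CO[CH:3]=[CH2:4]>>CO[C@@H:3]1[CH2:7][N:5](C)[N:9](C(C)=O)[CH2:4]1`, the bonds to be made are C7-C3 and N9-C4, while C7-N5 and C3-C4 each drop to a single bond. No bond breaks outright as drawn.

As drawn, from left to right, this step is a 1,3-dipolar cycloaddition of an azomethine imine to an alkene.

What does `[CH2:7]=[N+:5](C)[N-:9]C(C)=O` bring to the step? Its three reacting atoms form the chain C7, N5, N9. C7 is a methylene carbon, joined by a double bond to N5. N5 carries a methyl group and the formal positive charge. N9 is bonded to N5, carries the formal negative charge and bears an acetyl group through the carbonyl carbon. The acetyl group undergoes no bond change.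

What does `[CH2:4]=[CH:3]OC` bring? This is methyl vinyl ether, a neutral molecule with two reacting atoms. C3 is the alkene carbon that bears the methoxy group and one hydrogen. C4 is the methylene end of the same double bond. The ether oxygen changes none of its bonds.

Which end meets which? The labels pair the methylene carbon C7 with the methoxy-bearing carbon C3, and the acetyl-bearing nitrogen N9 with the methylene carbon C4. N5 takes on no new partner: it stays between C7 and N9 and keeps its methyl group.

What is new in `CO[C@@H:3]1[CH2:7][N:5](C)[N:9](C(C)=O)[CH2:4]1`? A five-membered ring made of C3, C7, N5, N9 and C4, with no formal charge on either nitrogen. C3 is now a stereocentre, bearing the methoxy group and one hydrogen.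

What shape does the step take at its saddle point? The transition state here is the exo one.

On geometries from B3LYP-D3(BJ)/def2-SVP throughout: electronic energies in the gas phase, with barriers from the separated molecules. At M06-2X/def2-TZVP this step's barrier is 18.5 kcal/mol, at ωB97M-V/def2-TZVP 18.4 kcal/mol: a move by -0.1 kcal/mol. Among the 95 steps of its class computed alike the median move is -0.2 kcal/mol; between -0.7 kcal/mol and +0.1 kcal/mol lie eight of ten: this step lies inside that span. A small median move, -0.2 kcal/mol: on a next step of this class computed alike allow for 0.5 kcal/mol around the barrier at M06-2X/def2-TZVP with the median added: so near the sum came to the barrier at ωB97M-V/def2-TZVP in eight of ten or more of these steps. Held against this step: the sum, 18.3 kcal/mol, lies 0.1 kcal/mol from the barrier at ωB97M-V/def2-TZVP, 18.4 kcal/mol: inside the allowance.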